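Which bonds change in this step, and between which named atoms? In `C[S@@:9](=[N:8]C(=O)c1ccoc1)[C:4](C)(C)[CH3:1]>>C[S:9][NH:8]C(=O)c1ccoc1.C[C:4](C)=[CH2:1]`, the sulfur S9 of the reactant carries a methyl group, the nitrogen N8 and the carbon C4. C4 bears two methyl groups and C1, a methyl carbon with H1 among its three hydrogens. N8 carries an acyl group, whose carbonyl carbon is joined to a furan ring at a beta carbon. The step drawn here, read from left to right, is a syn elimination of a sulfilimine over five centres, the nitrogen taking the beta hydrogen, giving an alkene and a sulfenamide. H1 passes from C1 to N8: the H1-C1 bond breaks and the H1-N8 bond forms. The C4-S9 bond breaks, and the reactant parts into two molecules. C1-C4 rises to a double bond in the alkene `[CH2:1]=[C:4](C)C`. The bond between sulfur and nitrogen, drawn double in the reactant, is drawn single in the sulfenamide `C[S:9][NH:8]C(=O)c1ccoc1`, where N8 carries the former H1 and the acyl group. The reactant is drawn with a defined configuration at S9, and the sulfenamide with none. Each barrier stands above the reactant at its lowest located minimum; one level serves throughout, B3LYP-D3(BJ)/def2-SVP, and the energies are electronic; a solvent model enters by single points alone, on the geometries optimised in the gas phase. This step's barrier is 20.8 kcal/mol in the gas phase and 21.8 kcal/mol in a conductor-like polarizable continuum model of toluene, and the shift is +1.0 kcal/mol. Among the steps counted for the class, 75 in all, the median shift of the barrier is +1.7 kcal/mol; eight of ten lie between +0.7 kcal/mol and +2.5 kcal/mol; this step is one of the counted; it lies within that span. Where a further step of this class comes in, the barrier in the gas phase plus 1.7 kcal/mol serves as the estimate of the one in the conductor-like model of toluene; the margin that goes with the estimate is 1.0 kcal/mol, the span's greatest distance from the median; the margin speaks of the shift alone and leaves open whether the continuum model is right; with 1.0 kcal/mol of margin on 1.7 kcal/mol, eight cases of ten share the sign of the shift, while its size runs from +0.7 kcal/mol to +2.5 kcal/mol. Taking this step as the case, 20.8 kcal/mol plus 1.7 kcal/mol is 22.5 kcal/mol; the calculation in the conductor-like model of toluene gives 21.8 kcal/mol, and that leaves 0.7 kcal/mol, inside the margin; the barrier in the gas phase, left as it is, lies 1.0 kcal/mol from the value computed in the conductor-like model of toluene. This step's gas-phase barrier is better taken from ωB97M-V/def2-TZVP, which on the same geometries gives 33.0 kcal/mol.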